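The first thought comes from the drawing alone: `CC(=O)OCC/[C:6]([CH2:4]COC(C)=O)=[O+:2]/[O-:1]>>CC(=O)OCC/[C:6](=[CH:4]\COC(C)=O)[O:2][OH:1]`. The forecaster thought that the end oxygen O1 would reach over and pull H4 off the neighbouring carbon C4. The step drawn here, read from left to right, is a 1,4-shift of a hydrogen from the syn alkyl group of a carbonyl oxide to its end oxygen.

What can be read off the structures? O1 carries the formal negative charge and O2 the formal positive one, and O2 is doubly bonded to C6. C6 bears two chains, each ending in an acetate ester. H4 is bonded to C4, and C4 also bears an acetoxymethyl arm. The H4-O1 bond forms and the H4-C4 bond breaks. As drawn, C4-C6 rises to a double bond and C6-O2 drops to a single bond.

What has to be known next is how hard this transfer is. The forecaster pictured H4 moving essentially as a proton toward an oxygen already rich in electrons. It reasoned that the growing double bond between C4 and C6 should assist the transfer. The acetoxymethyl arm on C4 was thought to withdraw electrons mildly, which should make H4 slightly more acidic and help a little. That same arm might also stand in the way near the moving atoms. The chain on C6 should be mostly a spectator and should add a small stabilising effect on the alkene. From these points the forecaster inferred a figure for the barrier.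

What of the geometry? The forecaster expected H4 to lie roughly midway between C4 and O1. It reasoned that H4-C4 would be clearly stretched and that H4-O1 would still be noticeably longer than a normal bond.

And where on the path should the transition state lie? The forecaster argued that the closed-shell hydroperoxide should lie below the zwitterionic carbonyl oxide, and it concluded that the transition state should not be late. It judged that the tight arrangement of the moving atoms would keep it from being early, and it expected a central transition state.

Each of these questions now needs its number, and each number needs its terms. Energies are given in electronic energy at ωB97M-V/def2-TZVP//B3LYP-D3(BJ)/def2-SVP in the gas phase, unless something else is named, and a barrier is counted from the reactant at its lowest located minimum.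

How high is the climb? It comes out as a 17.9 kcal/mol barrier in electronic energy above the reactant at its lowest located minimum at ωB97M-V/def2-TZVP//B3LYP-D3(BJ)/def2-SVP in the gas phase. The blind forecast of 17.0 kcal/mol for the barrier in electronic energy above the reactant at its lowest located minimum at ωB97M-V/def2-TZVP//B3LYP-D3(BJ)/def2-SVP in the gas phase came out 0.9 kcal/mol too low, which counts as a hit.

The balance of the whole step needs a second energy, and the calculation supplies a reaction energy of -20.4 kcal/mol in electronic energy between the separate, relaxed molecules of the two sides at ωB97M-V/def2-TZVP//B3LYP-D3(BJ)/def2-SVP in the gas phase.

Is the located structure a genuine saddle point? The optimised structure has a single imaginary frequency of 1543i cm-1, and the path runs in one stage. How is the motion shared between the two bonds to hydrogen? Of the stretching of the two forming and breaking bonds in the imaginary mode, H4-O1 makes up 60%, and of the stretching of the two forming and breaking bonds in the imaginary mode, H4-C4 makes up 40%.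

What are the distances themselves? The bond that must break opens the path with an H4-C4 distance of 1.11 Å at the reactant end of the path, and the saddle point has an H4-C4 distance of 1.34 Å at the transition state. The forecast of 1.33 Å for H4-C4 came out 0.01 Å too short, which counts as a hit.

The new bond ends the path with an H4-O1 distance of 0.98 Å at the product end of the path, and the saddle point has an H4-O1 distance of 1.36 Å at the transition state. The forecast of 1.27 Å for H4-O1 came out 0.09 Å too short, which counts as a hit.

Distances are one measure, and the bonding itself needs another. By bond order is meant the Wiberg bond order in the IAO basis, by charge the IAO charge, at B3LYP-D3(BJ)/def2-SVP.

Each atom at the centre of the transfer has to be checked at both points. H4 starts the path with a charge of 0.19 e on H4 at the reactant end of the path, and the saddle point has a charge of 0.25 e on H4 at the transition state. For the carbon, the reactant end shows a charge of -0.29 e on C4 at the reactant end of the path, set against a charge of -0.36 e on C4 at the transition state. For the end oxygen, the reactant end shows a charge of -0.47 e on O1 at the reactant end of the path, set against a charge of -0.40 e on O1 at the transition state.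

What do the bonds carry at the saddle point? The two bonds to hydrogen have a bond order of 0.50 for H4-C4 and a bond order of 0.37 for H4-O1. The heavy atoms must be asked as well, and there the calculation finds a bond order of 1.28 for C4-C6 and a bond order of 1.34 for C6-O2.

How far has each bond to hydrogen come? H4-O1 stands at 44% of its change in bond order, and H4-C4 stands at 44% of its change in bond order. The two forming and breaking bonds have made 44% of their change in bond order on average, with a synchronicity of 1.00 at the transition state. H4-O1 and H4-C4 are about equally far along at the transition state. The blind forecast that the transition state would be central holds: the saddle point is central.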